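I start with what is drawn. The diene `[CH2:2]=[CH:1]/[CH:5]=[CH:9]/OC` runs C9, C5, C1, C2. A methoxy group sits on C9, and C2 is a bare methylene end. The alkyne `[CH:4]#[C:6]C#N` is C6 and C4. The cyano group sits on C6, and C4 carries only hydrogen.

Now the bonds. C2-C6 forms. C9-C4 forms. C1-C5 rises to a double bond. C2-C1 and C5-C9 each drop to a single bond, and C4-C6 drops from a triple to a double bond. The product is `CO[C@@H:9]1[CH:5]=[CH:1][CH2:2][C:6](C#N)=[CH:4]1`, with the methoxy group on the saturated C9 and the cyano group on the ring alkene carbon C6.

What would one expect from this alone? The forecaster reasoned that the methoxy group pushes electron density toward the far end of the diene. It reasoned that the cyano group makes the unsubstituted alkyne carbon the better place to attack. The forecaster judged this pairing of ends to be the mismatched one, so the barrier should sit above that of a well-matched case. It thought that bending a linear alkyne should add some cost as well. For the reaction energy the forecaster argued that two pi bonds would be traded for two sigma bonds, so a strong release of energy was expected. It assumed that the lost link between methoxy group and diene would cost something.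

I need a convention now: unless something else is named, an energy here is an electronic energy at ωB97M-V/def2-TZVP on geometries from B3LYP-D3(BJ)/def2-SVP in the gas phase, and a barrier is counted from the separated molecules. For this saddle point I get a barrier in electronic energy above the separated molecules at ωB97M-V/def2-TZVP//B3LYP-D3(BJ)/def2-SVP in the gas phase that comes to 19.4 kcal/mol. On the climb, the blind forecast of 17.0 kcal/mol for the barrier in electronic energy above the separated molecules at ωB97M-V/def2-TZVP//B3LYP-D3(BJ)/def2-SVP in the gas phase came out 2.4 kcal/mol too low. Across the whole step I find a reaction energy of -62.4 kcal/mol in electronic energy between the separate, relaxed molecules of the two sides at ωB97M-V/def2-TZVP//B3LYP-D3(BJ)/def2-SVP in the gas phase. The blind forecast of -47.0 kcal/mol for the reaction energy in electronic energy between the separate, relaxed molecules of the two sides at ωB97M-V/def2-TZVP//B3LYP-D3(BJ)/def2-SVP in the gas phase came out 15.4 kcal/mol too high.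

Next I move the starting point. The two partners form a complex, and from there I find a barrier in electronic energy above the complex of the two partners at ωB97M-V/def2-TZVP//B3LYP-D3(BJ)/def2-SVP in the gas phase that comes to 20.5 kcal/mol. At the level of the geometries, counted from the complex of the two partners the barrier in electronic energy at B3LYP-D3(BJ)/def2-SVP in the gas phase is 2.8 kcal/mol higher than counted from the separated molecules. Keep basis-set superposition in mind: with a double-zeta basis, partners that sit close use each other's basis functions, so the complex and the saddle point both come out a few kcal/mol too low relative to the separated molecules.

Then the level, geometries kept. Side by side, keeping the structures of the saddle point and of the minima on both sides as B3LYP-D3(BJ)/def2-SVP gave them, the barrier in electronic energy above the separated molecules in the gas phase is 14.1 kcal/mol at B3LYP-D3(BJ)/def2-SVP, 16.1 kcal/mol at M06-2X/6-31G(d), 13.7 kcal/mol at PBE0-D3(BJ)/def2-TZVP and 19.4 kcal/mol at ωB97M-V/def2-TZVP. One shift: in electronic energy in the gas phase, the change from B3LYP-D3(BJ)/def2-SVP to M06-2X/6-31G(d)//B3LYP-D3(BJ)/def2-SVP raises the barrier, counted from the separated molecules, by 2.0 kcal/mol. The other: in electronic energy in the gas phase, the change from B3LYP-D3(BJ)/def2-SVP to PBE0-D3(BJ)/def2-TZVP//B3LYP-D3(BJ)/def2-SVP moves the barrier, counted from the separated molecules, by 0.4 kcal/mol, which counts as about the same.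

The medium comes at the end. With acetonitrile, going from the gas phase to the SMD (solvation model based on density) continuum model of acetonitrile at B3LYP-D3(BJ)/def2-SVP, in electronic energy, lowers the barrier, counted from the separated molecules, by 1.1 kcal/mol. With toluene, going from the gas phase to the SMD (solvation model based on density) continuum model of toluene at B3LYP-D3(BJ)/def2-SVP, in electronic energy, moves the barrier, counted from the separated molecules, by 0.5 kcal/mol, which counts as about the same.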